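Look at what sits on the reacting atoms in `C[Si](C)(C)[N:1]=[N+:2]=[N-:3].Cl[C:9]#[CH:7]>>C[Si](C)(C)[n:1]1[n:2][n:3][c:9](Cl)[cH:7]1`. What does the azide carry? N1 bears the trimethylsilyl group, bonded through silicon, while N2 and N3 bear no substituent at all. The chain N1, N2, N3 is drawn with two double bonds, a formal plus on N2 and a formal minus on N3. And the other partner? It is an alkyne of two carbons with one atom on each end: C9 bears the chlorine and C7 bears the hydrogen. You have a chain of three atoms and a triple bond of two, and three plus two gives you the five atoms of a ring.

Which bonds must form? Read the product: N1 is now bonded to C7, and N3 is now bonded to C9. Those are the two new bonds, and both form in the same step. Does anything break outright? No: every atom of the chain and of the triple bond stays bonded to its old neighbour. N1-N2, N2-N3 and C7-C9 all remain as links of the new ring. The product has a five-membered ring, running N1, N2, N3, C9, C7 and back to N1, and it bears no formal charge. Where do the groups end up? The trimethylsilyl group stays on N1, the chlorine stays on C9 and the hydrogen stays on C7. C7 stands between the two substituted ring atoms. On the other side of the ring, N2 stands next to N1 and N3 stands next to C9.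

The reaction runs through one transition state, and there the reacting atoms form a ring of five atoms.

Each number in a solvent rests on single points at the gas-phase geometries, in electronic energy at B3LYP-D3(BJ)/def2-SVP, and is set against the gas phase; the barrier is counted from the complex of the two partners; up to 0.5 kcal/mol counts as about the same. For this ring closure the calculation gives a barrier of 22.9 kcal/mol in the gas phase. The saddle point in question is the one at which N1-C7 and N3-C9 form. With the conductor-like model, acetonitrile raises the barrier by 0.2 kcal/mol; toluene raises it by 0.2 kcal/mol: both count as about the same as in the gas phase. With SMD, acetonitrile lowers the barrier by 0.7 kcal/mol; toluene lowers it by 0.8 kcal/mol. The two continuum models part most for toluene: SMD gives a barrier 1.0 kcal/mol lower than the conductor-like model. Go back to the drawing once: the silicon stays on N1 and the chlorine stays on C9 throughout the step. By charge is meant the IAO charge. The labelled atoms are the three nitrogens N1, N2 and N3 of the azide chain and the two carbons C7 and C9 of the triple bond; at them N1-C7 and N3-C9 form, and N1-N2, N2-N3 and C7-C9 drop in bond order. Signs aside, the labelled atoms bear 0.25 e less charge at the transition state than at the reactant end of the path. In every 100 steps computed alike whose labelled atoms bear over 0.10 e less charge, signs aside, at the transition state, acetonitrile in the conductor-like model lowers the barrier in 31, raises it in 33 and leaves it about the same in 36: this step belongs to the 36 with about the same barrier; in SMD acetonitrile lowers this step's barrier.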